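The step as drawn is `O=[C:3]=[CH:7]/[CH:4]=[C:2](/c1cc(F)cc(F)c1)[CH:9]=[CH2:5]>>O=[C:3]1[CH2:5][CH:9]=[C:2](c2cc(F)cc(F)c2)[CH:4]=[CH:7]1`. One new bond has to be made: C3-C5 forms, tying the ketene carbon to the methylene end of the vinyl group. Nothing on the drawing breaks outright; the rest is a reshuffling of double bonds along the chain. C3-C7 drops to a single bond. C4-C2 drops to a single bond. C9-C5 drops to a single bond. In the same step, C7-C4 rises to a double bond and C2-C9 rises to a double bond. The open chain ends up as a six-membered carbon ring, and the difluorophenyl group stays on it as a passenger.

The step drawn here, read from left to right, is a six-electron ring closure of a dienylketene to a cyclohexa-2,4-dienone.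

Anyone planning around this step wants one figure for its barrier. But which figure? How high is the barrier when the energy comes from one method, and how high from another, on the very same structures? How far does a solvent model move it?

What follows is electronic energy at ωB97M-V/def2-TZVP on geometries from B3LYP-D3(BJ)/def2-SVP in the gas phase wherever nothing else is named, with each barrier counted from the minimum at the reactant end of the path. The calculation gives the step a 10.7 kcal/mol barrier in electronic energy above the minimum at the reactant end of the path at ωB97M-V/def2-TZVP//B3LYP-D3(BJ)/def2-SVP in the gas phase.

Now hold the structures fixed and change only the method used for the energy. Side by side, the barrier in electronic energy above the minimum at the reactant end of the path in the gas phase, always with the saddle point and the minima on both sides as optimised at B3LYP-D3(BJ)/def2-SVP, comes to 6.9 kcal/mol at B3LYP-D3(BJ)/def2-SVP, 6.5 kcal/mol at B3LYP-D3(BJ)/6-31G(d), 10.9 kcal/mol at M06-2X/def2-TZVP, 10.8 kcal/mol at ωB97X-D/def2-TZVP and 10.7 kcal/mol at ωB97M-V/def2-TZVP. Those figures can also be read against the method that produced the geometries. For the first comparison, going from B3LYP-D3(BJ)/def2-SVP to B3LYP-D3(BJ)/6-31G(d)//B3LYP-D3(BJ)/def2-SVP, in electronic energy in the gas phase, moves the barrier, counted from the minimum at the reactant end of the path, by 0.4 kcal/mol, which counts as about the same. For the second, going from B3LYP-D3(BJ)/def2-SVP to M06-2X/def2-TZVP//B3LYP-D3(BJ)/def2-SVP, in electronic energy in the gas phase, raises the barrier, counted from the minimum at the reactant end of the path, by 4.0 kcal/mol. For the third, going from B3LYP-D3(BJ)/def2-SVP to ωB97X-D/def2-TZVP//B3LYP-D3(BJ)/def2-SVP, in electronic energy in the gas phase, raises the barrier, counted from the minimum at the reactant end of the path, by 3.9 kcal/mol.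

Last comes the solvent. On that question, going from the gas phase to a conductor-like polarizable continuum model of acetonitrile at B3LYP-D3(BJ)/def2-SVP, in electronic energy, moves the barrier, counted from the minimum at the reactant end of the path, by 0.5 kcal/mol, which counts as about the same. Next, going from the gas phase to the SMD (solvation model based on density) continuum model of acetonitrile at B3LYP-D3(BJ)/def2-SVP, in electronic energy, moves the barrier, counted from the minimum at the reactant end of the path, by 0.7 kcal/mol, which counts as about the same. Turning to the other solvent, going from the gas phase to a conductor-like polarizable continuum model of toluene at B3LYP-D3(BJ)/def2-SVP, in electronic energy, moves the barrier, counted from the minimum at the reactant end of the path, by 0.3 kcal/mol, which counts as about the same. Finally, going from the gas phase to the SMD (solvation model based on density) continuum model of toluene at B3LYP-D3(BJ)/def2-SVP, in electronic energy, moves the barrier, counted from the minimum at the reactant end of the path, by 0.5 kcal/mol, which counts as about the same.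

That leaves where the step ends up, which is the other number a chemist looks for: how much energy lies between the open chain and the ring. The step has a -27.8 kcal/mol reaction energy in electronic energy between the minima at the two ends of the path at B3LYP-D3(BJ)/def2-SVP in the gas phase. The step has a -28.5 kcal/mol reaction energy in electronic energy between the minima at the two ends of the path at ωB97M-V/def2-TZVP//B3LYP-D3(BJ)/def2-SVP in the gas phase.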